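Let us start with what the forecaster could see, and what it could not. The forecaster could see the structures, the bonds that change, the level and the medium, and it could see no number of the calculation. You stand in the same place for the moment, so look at the drawing with me: `CC[S@:3]([CH2:4][CH3:1])=[N:5]C(=O)C(F)(F)F>>[CH2:1]=[CH2:4].CC[S:3][NH:5]C(=O)C(F)(F)F`. What do you read off it? Sulfur S3 carries two ethyl groups and N5, and N5 carries the trifluoroacetyl group. In the ethyl group that reacts, C4 is the carbon on sulfur and C1 is the methyl carbon holding H1. On the right you find the alkene `[CH2:1]=[CH2:4]` and the sulfenamide `CC[S:3][NH:5]C(=O)C(F)(F)F`. Now compare the two sides. H1-N5 forms, H1-C1 breaks and C4-S3 breaks. The step drawn here, read from left to right, is a syn elimination of a sulfilimine over five centres, the nitrogen taking the beta hydrogen, giving an alkene and a sulfenamide.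

How hard would this step be, judged from the drawing alone? The forecaster reasoned that the trifluoroacetyl group would make N5 a poor base, and that the transfer of H1 would cost extra for that reason. The forecaster thought the same group should weaken C4-S3 and help its cleavage. The plain methyl carbon C1 should offer no extra stabilisation of partial negative charge, and the alkene should gain nothing from substitution. The forecaster concluded that the poor base would push the barrier to the high side.

What would the saddle point look like? The forecaster pictured a roughly balanced hydrogen transfer. H1-C1 should be stretched well past its normal length. H1-N5 should be forming and still be some way from short. The forecaster reasoned that a step close to thermoneutral would have a central transition state. Keep those expectations in mind while we turn to the calculation.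

What follows is electronic energy with zero-point energy at ωB97M-V/def2-TZVP on geometries from B3LYP-D3(BJ)/def2-SVP in the gas phase, with each barrier counted from the reactant at its lowest located minimum, wherever nothing else is named. Compare the two ends of the step and you arrive at a reaction energy that comes to 4.4 kcal/mol in electronic energy with zero-point energy between the separate, relaxed molecules of the two sides at ωB97M-V/def2-TZVP//B3LYP-D3(BJ)/def2-SVP in the gas phase. What does a surrounding medium do to the barrier? Take one continuum model to begin with: the barrier, counted from the reactant at its lowest located minimum, rises by 3.8 kcal/mol on the way from the gas phase into the SMD (solvation model based on density) continuum model of acetonitrile, at B3LYP-D3(BJ)/def2-SVP, in electronic energy. With a second one, the barrier, counted from the reactant at its lowest located minimum, rises by 1.7 kcal/mol on the way from the gas phase into the SMD (solvation model based on density) continuum model of toluene, at B3LYP-D3(BJ)/def2-SVP, in electronic energy. Now, how high is the climb itself, and how much does it depend on the functional? With the saddle point and the minima on both sides kept as optimised at B3LYP-D3(BJ)/def2-SVP, the barrier in electronic energy with zero-point energy above the reactant at its lowest located minimum in the gas phase comes to 21.4 kcal/mol at B3LYP-D3(BJ)/def2-SVP, 31.8 kcal/mol at M06-2X/def2-TZVP, 23.5 kcal/mol at PBE0-D3(BJ)/def2-SVP, 28.6 kcal/mol at ωB97X-D/6-311+G(d,p) and 32.9 kcal/mol at ωB97M-V/def2-TZVP. The blind forecast of 30.0 kcal/mol for the barrier in electronic energy with zero-point energy above the reactant at its lowest located minimum at ωB97M-V/def2-TZVP//B3LYP-D3(BJ)/def2-SVP in the gas phase lies 2.9 kcal/mol under the calculated value.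

Next, the geometry, taken one bond at a time. Start at the carbon end of the hydrogen transfer. You begin with H1-C1 measuring 1.10 Å at the reactant end of the path and arrive at H1-C1 measuring 1.29 Å at the transition state. The forecast of 1.38 Å for H1-C1 is 0.09 Å longer than the calculated value and counts as a hit. The nitrogen end is next, with H1-N5 measuring 1.02 Å at the product end of the path set against H1-N5 measuring 1.41 Å at the transition state. The forecast of 1.32 Å for H1-N5 is 0.09 Å shorter than the calculated value and counts as a hit. And the sulfur-carbon bond? Here you go from C4-S3 measuring 1.83 Å at the reactant end of the path to C4-S3 measuring 2.40 Å at the transition state.

Lengths are only one way of reading the saddle point, so let us bring in the electrons as well. The bond orders are of Wiberg's kind, in the IAO basis and the charges are IAO charges, at B3LYP-D3(BJ)/def2-SVP. Read this way, the three bonds give H1-N5 with a bond order of 0.36 at the transition state, H1-C1 with a bond order of 0.53 and C4-S3 with a bond order of 0.46. The bond order of H1-C1 at the transition state, 0.53, is larger than that of C4-S3, 0.46. Between the two carbons you find C1-C4 with a bond order of 1.37 at the transition state.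

And the charges? Put each atom's two values side by side. Sulfur pairs 0.85 e on S3 at the reactant end of the path with 0.52 e on S3 at the transition state. Nitrogen pairs -0.67 e on N5 at the reactant end of the path with -0.53 e on N5 at the transition state. The carbon that leaves sulfur pairs -0.32 e on C4 at the reactant end of the path with -0.21 e on C4 at the transition state.

What remains is the look of the path as a whole. The path has a single stage, and along the path H1-C1 and H1-N5 change together. How far has each bond come at the saddle point? H1-N5 has made 42% of its change in bond order at the transition state, and H1-C1 has made 45% of its change in bond order. At the transition state, H1-C1 and H1-N5 are about equally far along. For the sulfur-carbon bond, C4-S3 has made 52% of its change in bond order at the transition state. On average the three forming and breaking bonds stand at 46% of their change in bond order. The blind forecast that the transition state would be central holds: the transition state is central.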